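The two reactants, `C=[C:4]([CH2:1]N)/[C:2](N)=[N:6]/C` and `C=[C:4]([CH3:1])/[C:2](N)=[N:6]/C`, share one skeleton. An alkene carbon, C4, carries a terminal methylene group, the amidine carbon C2 and a saturated carbon, C1. C2 bears an amino group and is doubly bonded to N6, which in turn carries a methyl group. Between reactant and product, as in `C=[C:4](/[C:2](N)=[N:6]/C)[CH2:1]N>>C=[C:4]=[C:2](N)[N:6](C)[CH2:1]N`, C1-C4 breaks and C1-N6 forms, and the four reacting atoms C1, C4, C2 and N6 make up a ring of four atoms at the transition state. The products, `C=[C:4]=[C:2](N)[N:6](C)[CH2:1]N` and `C=[C:4]=[C:2](N)[N:6](C)[CH3:1]`, are drawn as allenes with C1 on N6.

The single change sits on C1 itself, the atom that gives up one bond and receives another. In the hydrogen member C1 is a plain methyl carbon. In the amino member one of its hydrogens is replaced by an amino group.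

From the structures alone, the forecaster reasoned that the migrating carbon would be short of electron density while it is bound partly to C4 and partly to N6. The forecaster thought that a methyl carbon would have hardly any means of spreading such a positive charge. A lone pair on a nitrogen directly attached to C1 was expected to stabilise it, giving the migrating fragment iminium-like character. The forecaster therefore expected the amino member to have the clearly lower barrier.

For the energies a convention is needed: unless something else is named, an energy here is an electronic energy at B3LYP-D3/TZVP in the gas phase, and a barrier is counted from the reactant as the data set optimised it on its own. The energies are the RGD1 data set's own, at B3LYP-D3/TZVP; the set assigned each saddle point to its reaction with a trained classifier and reports no path followed from any of them at a DFT level; bond orders and charges are ours, at B3LYP-D3(BJ)/def2-SVP on the data set's geometries. On the ranking of the two members, the blind forecast that the amino member would have the lower barrier holds: the barrier in electronic energy at B3LYP-D3/TZVP in the gas phase (above the reactant as the data set optimised it on its own) for the amino member, 80.1 kcal/mol, is lower than that for the hydrogen member, 96.0 kcal/mol. In the calculation, the barrier in electronic energy at B3LYP-D3/TZVP in the gas phase (above the reactant as the data set optimised it on its own) of the amino member lies 15.9 kcal/mol below that of the hydrogen member. As to the size of that gap, the blind forecast of 9.0 kcal/mol for the gap by which the amino member would lie below the other, both barriers taken in electronic energy at B3LYP-D3/TZVP in the gas phase (above the reactant as the data set optimised it on its own), came out 6.9 kcal/mol too small.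

The two saddle points can now be set side by side, with one definition beforehand: bond orders are Wiberg bond orders in the IAO basis and charges are IAO charges, at B3LYP-D3(BJ)/def2-SVP on the data set's geometries. The changed group stands on C1, and the bond to ask about next is the breaking one. For C1-C4 the computed bond orders say that the share of its change in bond order that C1-C4 has made at the transition state of the amino member, 72%, is larger than that at the transition state of the hydrogen member, 55%. For the new bond to nitrogen, the share of its change in bond order that C1-N6 has made at the transition state of the amino member, 20%, is smaller than that at the transition state of the hydrogen member, 44%. Within the amino member, C1-C4 is further along than C1-N6 at the transition state of the amino member. On the position of the saddle point, the transition state is central in both members.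

The charges on three reacting atoms are available for both members. On the migrating carbon, the charge on C1 at the transition state of the amino member, -0.05 e, is more positive than that at the transition state of the hydrogen member, -0.30 e. On the carbon that it leaves, the charge on C4 at the transition state of the hydrogen member, -0.21 e, is more positive than that at the transition state of the amino member, -0.31 e. On the receiving nitrogen, the charge on N6 at the transition state of the amino member, -0.38 e, is more negative than that at the transition state of the hydrogen member, -0.25 e.

The product side differs as well: the reaction energy in electronic energy at B3LYP-D3/TZVP in the gas phase (between the molecules of the two sides, each as the data set optimised it on its own) for the amino member, 29.5 kcal/mol, is lower than that for the hydrogen member, 31.8 kcal/mol.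

Which feature of the forming bond goes with the barrier in this pair?

In this pair the lower barrier in electronic energy at B3LYP-D3/TZVP in the gas phase goes with the smaller share of its change in bond order that C1-N6 has made at the transition state.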